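`Fc1ccc([C@H:3]2[CH:8]=[CH:9][S:7]2)cc1>>Fc1ccc(/[CH:3]=[CH:8]/[CH:9]=[S:7])cc1`

`c1ccc([C@@H:3]2[CH:8]=[CH:9][S:7]2)nc1>>c1ccc(/[CH:3]=[CH:8]/[CH:9]=[S:7])nc1`

The two reactions drawn here belong to one class: read from left to right, each is a four-electron ring opening of a 2H-thiete.

The single change between the two structures is the group on C3: the 4-fluorophenyl member carries a benzene ring with fluorine on the carbon opposite the point of attachment, and the 2-pyridyl member carries a pyridine ring joined through the carbon next to its nitrogen. That nitrogen stands two bonds from C3. In both reactions the group sits directly on C3, an atom at one end of the bond that breaks, and C3 also holds one hydrogen. Each starting molecule is a four-membered ring of one sulfur and three carbons. In the ring, S7 is bonded to C3 and C9, C9 is double-bonded to C8, and C8 is bonded to C3. The ring opens at S7-C3, which breaks; no new connection between atoms forms. S7-C9 rises to a double bond, C8-C3 rises to a double bond, and C9-C8 drops to a single bond. Each product is an open-chain unsaturated thioaldehyde, with the sulfur S7 at one end and the group on C3 at the other.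

Both kinds of energy are computed on one set of geometries, optimised at B3LYP-D3(BJ)/def2-SVP, with the harmonic frequencies from there; both members' barriers are counted from the reactant at its lowest located minimum; a gap is called only where it is larger than 1.0 kcal/mol; the level and the medium stay the same throughout: B3LYP-D3(BJ)/def2-SVP, in the gas phase; for the free energies every molecule counts as an ideal gas at 1 atm and 298.15 K.

In electronic energy the barrier is 14.0 kcal/mol for the 4-fluorophenyl member and 17.4 kcal/mol for the 2-pyridyl member; the 4-fluorophenyl member's is the lower by 3.4 kcal/mol.

In free energy one finds a barrier of 13.5 kcal/mol for the 4-fluorophenyl member and of 16.8 kcal/mol for the 2-pyridyl member; the 4-fluorophenyl member's is the lower by 3.3 kcal/mol.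

The change from electronic energy to free energy moves the 4-fluorophenyl member's barrier by -0.5 kcal/mol and the 2-pyridyl member's by -0.6 kcal/mol: the gap (the 2-pyridyl member's barrier less the 4-fluorophenyl member's) goes from +3.4 kcal/mol to +3.3 kcal/mol and so moves by 0.1 kcal/mol.

Over 114 counted pairs, made of 91 reactions of this class, a gap moves by 0.2 kcal/mol in the median where a barrier moves by 1.2 kcal/mol (sizes alone), and by 0.5 kcal/mol or less in eight pairs of ten; counted over the 72 pairs whose gap is called in electronic energy: the same order in free energy in 69, the other order in none, too close to call in 3; the count takes in this pair too.

If a further pair of this class is in question, the gap in free energy is estimated as the gap in electronic energy, plus or minus 0.5 kcal/mol in eight cases of ten; a single barrier is another matter: its median move, 1.2 kcal/mol, is at least twice the gap's, 0.2 kcal/mol; these numbers are on the change of the kind of energy alone, not on how true the harmonic treatment is.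

This pair's gap moves by 0.1 kcal/mol, within the allowance of 0.5 kcal/mol; and the order stands: the lower barrier is the 4-fluorophenyl member's in electronic energy and in free energy.

How often such an estimate holds was counted on some computed cases of the class; for further cases it may hold less often.

Outside that comparison, on the same geometries, the more reliable ωB97M-V/def2-TZVP gives electronic barriers of 21.6 kcal/mol for the 4-fluorophenyl member and 24.8 kcal/mol for the 2-pyridyl member.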